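How high is the barrier for `N#Cc1cccc([N:7]=[N+:9]=[N-:2])c1.C[C:5](C=O)=[CH2:6]>>C[C@@:5]1(C=O)[N:7](c2cccc(C#N)c2)[N:9]=[N:2][CH2:6]1`, and how far does that number differ from one level of theory to another?

Start with the bonds. Two bonds form, N7-C5 and N2-C6. N7 is the azide nitrogen that carries the ring with the cyano group, and N2 is the terminal azide nitrogen. C5 carries the methyl group and the formyl group, and C6 is the methylene end of the alkene. As drawn, no bond breaks outright: C5-C6 drops to a single bond, and N7-N9 drops to a single bond. The new ring of the product has five members, C5, N7, N9, N2 and C6.

The step drawn here, read from left to right, is a 1,3-dipolar cycloaddition of an azide to an alkene.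

The saddle point and the minima on both sides were optimised at B3LYP-D3(BJ)/def2-SVP in the gas phase. At that saddle point the reacting atoms form a ring of five atoms, and the carbonyl group on C5 stands s-trans, its oxygen on the side of its bond to C5 away from the double bond C5-C6. Every other level in this answer is a single point on those geometries.

That leaves three questions. How high does the saddle point stand at the level of its own optimisation? What does each single-point level give for it? And how far is each of those numbers from the first one?

One convention for all that comes: unless the sentence names something else, read every energy as electronic energy at B3LYP-D3(BJ)/def2-SVP in the gas phase and every barrier as measured from the separated molecules. For this saddle point, the barrier in electronic energy above the separated molecules in the gas phase, always with the saddle point and the minima on both sides as optimised at B3LYP-D3(BJ)/def2-SVP, comes to 10.7 kcal/mol at B3LYP-D3(BJ)/def2-SVP, 15.0 kcal/mol at B3LYP-D3(BJ)/def2-TZVP, 16.2 kcal/mol at M06-2X/6-311+G(d,p), 13.9 kcal/mol at PBE0-D3(BJ)/def2-TZVP, 16.0 kcal/mol at ωB97X-D/6-311+G(d,p) and 14.9 kcal/mol at ωB97X-D/def2-SVP.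

Now the two ends of the path. The calculation places the product against the starting molecules at a reaction energy that comes to -23.1 kcal/mol between the separate, relaxed molecules of the two sides, in electronic energy at B3LYP-D3(BJ)/def2-SVP in the gas phase. The first single point brings a reaction energy that comes to -16.2 kcal/mol between the separate, relaxed molecules of the two sides, in electronic energy at B3LYP-D3(BJ)/def2-TZVP//B3LYP-D3(BJ)/def2-SVP in the gas phase. Next in the same order stands a reaction energy that comes to -27.1 kcal/mol between the separate, relaxed molecules of the two sides, in electronic energy at M06-2X/6-311+G(d,p)//B3LYP-D3(BJ)/def2-SVP in the gas phase, and then comes a reaction energy that comes to -25.6 kcal/mol between the separate, relaxed molecules of the two sides, in electronic energy at PBE0-D3(BJ)/def2-TZVP//B3LYP-D3(BJ)/def2-SVP in the gas phase. The list closes with a reaction energy that comes to -27.0 kcal/mol between the separate, relaxed molecules of the two sides, in electronic energy at ωB97X-D/6-311+G(d,p)//B3LYP-D3(BJ)/def2-SVP in the gas phase and a reaction energy that comes to -30.3 kcal/mol between the separate, relaxed molecules of the two sides, in electronic energy at ωB97X-D/def2-SVP//B3LYP-D3(BJ)/def2-SVP in the gas phase.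

Back to the saddle point, for the third question, with the levels in the same order. Take the single point whose name opens the list: with B3LYP-D3(BJ)/def2-SVP as the reference, B3LYP-D3(BJ)/def2-TZVP//B3LYP-D3(BJ)/def2-SVP gives a barrier, counted from the separated molecules, that is 4.3 kcal/mol higher, in electronic energy in the gas phase. For the second name, with B3LYP-D3(BJ)/def2-SVP as the reference, M06-2X/6-311+G(d,p)//B3LYP-D3(BJ)/def2-SVP gives a barrier, counted from the separated molecules, that is 5.5 kcal/mol higher, in electronic energy in the gas phase. For the third, with B3LYP-D3(BJ)/def2-SVP as the reference, PBE0-D3(BJ)/def2-TZVP//B3LYP-D3(BJ)/def2-SVP gives a barrier, counted from the separated molecules, that is 3.2 kcal/mol higher, in electronic energy in the gas phase. The two remaining single points share one name: with B3LYP-D3(BJ)/def2-SVP as the reference, ωB97X-D/6-311+G(d,p)//B3LYP-D3(BJ)/def2-SVP gives a barrier, counted from the separated molecules, that is 5.3 kcal/mol higher, in electronic energy in the gas phase, and with B3LYP-D3(BJ)/def2-SVP as the reference, ωB97X-D/def2-SVP//B3LYP-D3(BJ)/def2-SVP gives a barrier, counted from the separated molecules, that is 4.2 kcal/mol higher, in electronic energy in the gas phase.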